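Start with the bonds to be made and broken, and read them by the atom labels in this scheme: `CC(C)[N:7]=[N+:2]=[N-:6].C/[CH:5]=[CH:1]/C=O>>CC(C)[N:7]1[N:2]=[N:6][C@@H:5](C)[C@@H:1]1C=O`. As drawn, from left to right, this step is a 1,3-dipolar cycloaddition of an azide to an alkene.

The azide is `CC(C)[N:7]=[N+:2]=[N-:6]`: a chain of three nitrogens, N7, N2 and N6, with an isopropyl group on N7. As drawn, N7 and N2 share a double bond, and N2 and N6 share another. N2 carries the formal plus charge and N6 the formal minus charge, and the molecule as a whole is neutral. The alkene is `C/[CH:5]=[CH:1]/C=O`: a chain of four carbons with a trans double bond between C1 and C5. C5 carries a methyl group and one hydrogen. C1 carries one hydrogen and the aldehyde group, whose carbon-oxygen double bond is drawn the same on both sides of the reaction.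

Two bonds have to form. N7-C1 joins the nitrogen that holds the isopropyl group to the carbon that holds the aldehyde group. N6-C5 joins the end nitrogen of the chain to the carbon that holds the methyl group. As drawn, no bond breaks outright. N7-N2 drops to a single bond, and C1-C5 drops to a single bond. At the saddle point the reacting atoms N7, N2, N6, C5 and C1 form a ring of five atoms, and the aldehyde's carbonyl group is s-trans to the reacting C1-C5 double bond.

What is new in the product `CC(C)[N:7]1[N:2]=[N:6][C@@H:5](C)[C@@H:1]1C=O` is a five-membered ring of three nitrogens and two carbons, drawn with no formal charges. N7 bears the isopropyl group, and C1 and C5 are drawn as stereocentres, with the aldehyde group on C1 and the methyl group on C5.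

Both barriers count from the separated molecules, at B3LYP-D3(BJ)/def2-SVP in the gas phase, with geometries and harmonic frequencies of that level; in this class two molecules meet at the saddle point. The energy that vibrations keep at absolute zero, the zero-point energy, differs between starting point and saddle point: that difference is added. This reaction's barrier: 12.8 kcal/mol in electronic energy, 14.1 kcal/mol with zero-point energy; the correction is +1.3 kcal/mol. 470 reactions of the class are counted: their median correction is +1.1 kcal/mol, and four of five run from +0.9 kcal/mol to +1.4 kcal/mol. Among these reactions a correction of +1.1 kcal/mol brought the electronic barrier to the one with zero-point energy, within a margin of 0.3 kcal/mol, in at least four cases in five. 12.8 kcal/mol plus 1.1 kcal/mol makes 13.9 kcal/mol; computed: 14.1 kcal/mol; the gap, 0.2 kcal/mol, lies inside the margin.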